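`CC/[CH:3]=[CH:6]/[CH:7]=[CH2:1].O=C[CH:4]=[CH2:9]>>CC[C@@H:3]1[CH:6]=[CH:7][CH2:1][C@@H:4](C=O)[CH2:9]1`

`c1coc(/[CH:3]=[CH:6]/[CH:7]=[CH2:1])c1.O=C[CH:4]=[CH2:9]>>O=C[C@@H:4]1[CH2:1][CH:7]=[CH:6][C@@H:3](c2ccco2)[CH2:9]1`

As drawn, from left to right, either reaction is a Diels-Alder reaction.

What stays the same in both reactions is the dienophile and the four-carbon chain that meets it. The ethyl member and the 2-furyl member each take propenal, in which C4 and C9 are joined by a double bond and C4 carries a formyl group. Each also has an open-chain diene with the carbons C1, C7, C6 and C3 in a row, double bonds at C1-C7 and C6-C3, and C1 as an unsubstituted methylene end. Two new carbon-carbon bonds form, C1-C4 and C3-C9. No sigma bond breaks. C1-C7, C6-C3 and C4-C9 each drop to a single bond, and C7-C6 rises to a double bond. One group differs: the ethyl member has an ethyl group on C3, and the 2-furyl member has a 2-furyl group there, a five-membered oxygen ring attached through the carbon next to its oxygen. That group sits directly on a reacting atom, one that takes on a new bond. Each product is a cyclohexene with its ring double bond at C7-C6, the formyl group on C4, the varied group on C3, and the methylene C9 between those two ring carbons.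

A gap is called only where it is larger than 1.0 kcal/mol; the barriers are told in electronic energy, all of them at B3LYP-D3(BJ)/def2-SVP; each structure is the one optimised in the gas phase, and the solvent model is laid on it by a single point; for either member a barrier is the height above the separated molecules.

The ethyl member's barrier stands at 10.9 kcal/mol and the 2-furyl member's at 12.7 kcal/mol in the gas phase: the ethyl member has the lower one, by 1.8 kcal/mol.

In a conductor-like polarizable continuum model of acetonitrile, the ethyl member has a barrier of 11.7 kcal/mol and the 2-furyl member one of 14.2 kcal/mol: the two lie 2.5 kcal/mol apart, and the ethyl member has the lower barrier.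

Going from the gas phase to the conductor-like model of acetonitrile, the barrier of the ethyl member moves by +0.8 kcal/mol, that of the 2-furyl member by +1.5 kcal/mol; the gap, the 2-furyl member's barrier less the ethyl member's, goes from +1.8 kcal/mol to +2.5 kcal/mol: a move of 0.7 kcal/mol.

Taking the counted pairs of the class together, 3,459 pairs of 3,704 reactions, the sizes of the moves have these medians: 0.8 kcal/mol for a barrier, 0.4 kcal/mol for a gap; for eight of ten gaps the move is 1.0 kcal/mol or less; where the gap is called in the gas phase, in 2,014 pairs, the order holds in the conductor-like model of acetonitrile in 1,714, turns in 3 and is too close to call in 297; this pair is among those counted.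

Where a further pair of the class comes in, the gap in the gas phase carries over to the conductor-like model of acetonitrile as it is, within 1.0 kcal/mol in eight cases of ten; the barriers themselves move at least twice as far: 0.8 kcal/mol in the median against 0.4 kcal/mol; what is counted is how the change of medium carries through a pair, not the error of the continuum model.

For this pair the gap's move is 0.7 kcal/mol: within the 1.0 kcal/mol of eight in ten; the pair's order holds: the ethyl member has the lower barrier in the gas phase and in the conductor-like model of acetonitrile.

How often such an estimate holds was counted on some computed cases of the class; for further cases it may hold less often.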